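Bonds to make and break in `C[C:1]1(N)[CH2:3]C[CH:8]1[OH:5]>>C[C:1](N)([OH:5])[CH:8]1C[CH2:3]1`: C8-C3 and C1-O5 form, C1-C3 and C8-O5 break. The bonds that change in this step: a carbon-carbon bond forms, a carbon-oxygen bond forms, a carbon-carbon bond breaks and a carbon-oxygen bond breaks; the members of its class, steps that start from one molecule, drawn from two public data sets and recomputed here, share this pattern. For the class it counts which bonds change and which of them share an atom, nothing else in the molecule; no member has more than 10 non-hydrogen atoms.

Now the drawing. The reactant is a cyclobutane: the ring runs C1, C3, an unlabelled methylene, C8, and closes back on C1. C1 is a quaternary ring carbon carrying a methyl group and an amino group, with C3 and C8 as its ring neighbours. C3 is a methylene with two hydrogens. C8 is a ring methine: one hydrogen, plus the hydroxyl oxygen O5. Worth remembering that the amino and hydroxyl groups stand on neighbouring ring carbons. Reactant and product are isomers, both neutral, with no formal charge on any atom. Four atoms react: C1, C3, C8 and O5. At the saddle point they form a ring of four atoms, in the sequence C1, C3, C8, O5: C3 trades C1 for C8 as a partner, and O5 trades C8 for C1. The product is a cyclopropane, its new ring made of C8, C3 and the unlabelled methylene. C1 now hangs off that ring at C8 and bears the methyl group, the amino group and O5 as a hydroxyl group, all on one carbon.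

One level throughout, B3LYP-D3(BJ)/def2-SVP, geometries and harmonic frequencies included; 298.15 K, an ideal gas at 1 atm; in this class one molecule passes through the saddle point; each barrier is taken from the minimum at the reactant end of the path. To the electronic barrier are added the changes in zero-point energy and thermal enthalpy and the entropy term, which is minus the temperature times the change in entropy. This step has an electronic barrier of 81.3 kcal/mol; in free energy it stands at 75.9 kcal/mol: a correction of -5.4 kcal/mol. The entropy term alone comes to -1.8 kcal/mol: a single molecule keeps its translation and nearly all its rotation on the way to the saddle point. Over 92 counted steps of the class: a median correction of -4.9 kcal/mol, -6.5 kcal/mol to -2.4 kcal/mol for four in five; this step's correction lies inside that range. With only the electronic barrier of a further step in hand: take off 4.9 kcal/mol, keep 2.5 kcal/mol as margin; at least four of five counted steps lay inside. What the median correction gives here, 76.4 kcal/mol, misses the computed 75.9 kcal/mol by 0.5 kcal/mol: inside the margin.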